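To the forecaster, the structures of `C/[C:3](=[CH:2]\N)[CH2:1][C:8](N)=O` and `C[C:3]([CH:2](N)[C:8](N)=O)=[CH2:1]` pictured the shift of a carboxamide carbon across an allylic frame. What can be read off the drawings is this. The amide carbon C8 is joined to the methylene carbon C1 in the reactant and to the amino-bearing carbon C2 in the product. The bond C1-C8 breaks and the bond C8-C2 forms. The central carbon C3, which carries the methyl group, keeps its place between C1 and C2. C3-C2 drops to a single bond, and C1-C3 rises to a double bond. The whole change is `C/[C:3](=[CH:2]\N)[CH2:1][C:8](N)=O>>C[C:3]([CH:2](N)[C:8](N)=O)=[CH2:1]`.

The forecaster reasoned that C8 would have to sit in a bridged arrangement, partly bonded to both carbons at once. It reasoned that a thermal shift of a carbon group across a neutral double bond should be electronically disfavoured on the suprafacial path, so that the climb should exceed that of ordinary sigmatropic rearrangements. The forecaster thought that the substituents could soften this. In the forecaster's view the amino group on C2 would make that terminus rich in electrons (a mistake, since the electron-rich carbon of an enamine is the far one, here C3) and the migrating acyl group would act as an acceptor, so that the saddle point could take on polar character. The forecaster expected this polar help to bring the barrier down, but expected that the step would still not be an easy one.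

On the energy balance, the forecaster judged the trade of a conjugated enamine for a terminal methylene and an amino-substituted saturated carbon to be a roughly even exchange. With no driving force either way, the forecaster expected a transition state close to symmetric and therefore central. The two changing bonds were expected to be stretched to similar lengths. The forecaster guessed the breaking bond to be slightly the shorter of the two, since it reasoned, from its mistaken view of the amino group, that C2 would carry more charge and approach from farther out.

The geometry comes before the energy. In the calculation the path has a single stage, and the reacting atoms C1, C3, C2 and C8 form a ring of four atoms at the saddle point. The forming contact is taken up at once: the optimised structure has a C8-C2 distance of 1.85 Å at the transition state, against a C8-C2 distance of 1.55 Å at the product end of the path. The blind forecast of 2.12 Å for C8-C2 at the transition state was 0.27 Å too long. The bond that is given up starts from a C1-C8 distance of 1.52 Å at the reactant end of the path and reaches a C1-C8 distance of 1.90 Å at the transition state. For this second length, the forecast of 2.05 Å for C1-C8 was 0.15 Å too long, which counts as a hit. Set side by side, C8-C2 at the transition state, 1.85 Å, is shorter than C1-C8, 1.90 Å.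

How far each bond has changed is a separate question from its length, and it needs a convention: by bond order is meant the Wiberg bond order in the IAO basis, by charge the IAO charge, at B3LYP-D3(BJ)/def2-SVP. The migrating carbon is tied to its two neighbours by a bond order of 0.53 for C8-C2 at the transition state and a bond order of 0.52 for C1-C8. Within the allylic frame the computed values are a bond order of 1.24 for C1-C3 and a bond order of 1.18 for C3-C2. Expressed as progress, C8-C2 has covered 57% of the way to its product bond order, while C1-C8 has covered 46% of the way to its product bond order. The two are summarised in one figure: on average the two forming and breaking bonds stand at 52% of their change in bond order. The four changes go with a synchronicity of 0.89 at the transition state. As to where the saddle point lies along the path, the blind forecast that the transition state would be central holds: the transition state is central.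

The charges can be followed atom by atom from the reactant. The calculation finds C8 with a charge of 0.44 e at the reactant end of the path and C8 with a charge of 0.42 e at the transition state. The carbon that is left has C1 with a charge of -0.29 e at the reactant end of the path and C1 with a charge of -0.37 e at the transition state. The carbon that is approached has C2 with a charge of -0.04 e at the reactant end of the path and C2 with a charge of -0.09 e at the transition state. The guess that C2 would carry more charge does not hold: at the transition state C1 is the more negative of the two.

There remain the energies, and a convention again stands in front of them: what follows is electronic energy at ωB97M-V/def2-TZVP on geometries from B3LYP-D3(BJ)/def2-SVP in the gas phase wherever nothing else is named, with each barrier counted from the minimum at the reactant end of the path. The two ends of the path are separated by a -0.6 kcal/mol reaction energy in electronic energy between the minima at the two ends of the path at ωB97M-V/def2-TZVP//B3LYP-D3(BJ)/def2-SVP in the gas phase. The climb to the four-atom ring comes out as a barrier of 81.1 kcal/mol in electronic energy above the minimum at the reactant end of the path at ωB97M-V/def2-TZVP//B3LYP-D3(BJ)/def2-SVP in the gas phase. The blind forecast of 50.0 kcal/mol for the barrier in electronic energy above the minimum at the reactant end of the path at ωB97M-V/def2-TZVP//B3LYP-D3(BJ)/def2-SVP in the gas phase was 31.1 kcal/mol too low.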